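Which bonds have to be made and broken in `[Cl:5][C:1][Cl:3].CC(C)(c1ccc(C#N)cc1)[C:4]#[CH:9]>>CC(C)(c1ccc(C#N)cc1)[C:4]1=[CH:9][C@:1]1([Cl:5])[Cl:3]`? C1-C9 and C1-C4 are the two that form, and none breaks as drawn. C9-C4 is a triple bond on the left and a double bond on the right, so it drops to a double bond in the same step. C1-Cl3 and Cl5-C1 are drawn single on both sides.

Which atoms take part? On the left, C1 is the carbon of dichlorocarbene: it has two neighbours, Cl3 and Cl5, and nothing else. C9 is the terminal alkyne carbon and bears a hydrogen. C4 is the inner alkyne carbon and bears a quaternary carbon.

What is attached to that quaternary carbon? Two methyl groups and a benzene ring, and the ring carries a cyano group at the position opposite. None of these atoms has a label, and the whole group appears unchanged on the right.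

What does the product look like at the reacting end? C1 now has four neighbours: Cl3, Cl5, C4 and C9. C9 keeps its hydrogen, and C4 keeps the quaternary carbon. Both new bonds end at C1, so this one carbon bridges the two alkyne carbons.

How large is the new ring? Three atoms make it up, so the product is a cyclopropene. The carbon that bears both chlorines is the one ring atom outside the double bond.

How does the bond count work out at each atom? C1 goes from two bonds to four. C4 and C9 each take on a single bond to C1 and give up one of the three bonds between them, so each of them has four bonds on both sides of the arrow.

Energies are electronic, at B3LYP-D3(BJ)/def2-SVP; the barrier is counted from the complex of the two partners; each number in a solvent rests on single points at the gas-phase geometries and is set against the gas phase; 0.5 kcal/mol or less counts as about the same.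

The calculation finds a barrier of 3.6 kcal/mol in the gas phase.

Acetonitrile lowers the barrier by 0.2 kcal/mol in the conductor-like model and lowers it by 0.9 kcal/mol in SMD: the first counts as about the same as in the gas phase.

Toluene leaves the barrier unchanged to the tenth of a kcal/mol in the conductor-like model and lowers it by 0.8 kcal/mol in SMD: the first counts as about the same as in the gas phase.

In the conductor-like model the barrier comes out about the same in acetonitrile and in toluene: 0.2 kcal/mol apart.

The charges are IAO charges.

The labelled atoms are C1 with Cl3 and Cl5 on it and the two alkyne carbons C4 and C9, and at them C1-C9 and C1-C4 form and C9-C4 drops to a double bond.

Signs aside, the labelled atoms bear 0.17 e less charge at the transition state than at the reactant end of the path.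

Take 100 steps computed alike whose labelled atoms bear over 0.10 e less charge, signs aside, at the transition state: acetonitrile in the conductor-like model lowers the barrier in 31 of them, leaves it about the same in 35 and raises it in 34; this step is among the 35 with about the same barrier; in SMD acetonitrile lowers this step's barrier.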